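`COc1cccc([C@@H:4]([CH:5]=[CH2:3])[O:2][C:8]#[N:7])c1`

Two bonds are at stake, N7-C3 to be made and O2-C4 to be broken, in `COc1cccc([C@@H:4]([CH:5]=[CH2:3])[O:2][C:8]#[N:7])c1>>COc1cccc(/[CH:4]=[CH:5]/[CH2:3][N:7]=[C:8]=[O:2])c1`. As drawn, from left to right, this step is a [3,3]-sigmatropic rearrangement of an allylic cyanate or thiocyanate to an isocyanate or isothiocyanate. The reactant is an allylic cyanate. Its C4 is a drawn stereocentre and carries one hydrogen, an aryl ring with a methoxy group meta to C4, a vinyl group built from C5 and C3, and the oxygen O2. That oxygen is joined through a single bond to C8, and C8 is joined through a triple bond to the terminal nitrogen N7. At the other end of the vinyl group, C3 is a methylene end with two hydrogens and no substituent. The product is an isocyanate, with N7 on C3 and the chain N7, C8, O2 held by two double bonds. C8-O2 rises to a double bond, and N7-C8 goes from a triple to a double bond. In the allyl part, C5-C3 drops to a single bond, and C4-C5 rises to a double bond, drawn trans, with the aryl ring on C4 and the methylene carbon C3 on C5. The stereocentre at C4 is gone in the product. At the saddle point the reacting atoms form a ring of six atoms. Every structure stays as optimised in the gas phase; a solvent model changes the energy alone; one level serves throughout, B3LYP-D3(BJ)/def2-SVP, and the energies are electronic; every barrier is taken from the reactant at its lowest located minimum. From a conductor-like polarizable continuum model of acetonitrile to the SMD (solvation model based on density) continuum model of acetonitrile this step's barrier goes from 6.5 kcal/mol to 5.9 kcal/mol; that makes a shift of -0.6 kcal/mol. With 384 steps of this class counted, this change of model moves the barrier by -0.7 kcal/mol in the median; -1.3 kcal/mol to -0.3 kcal/mol covers eight of ten steps; this step belongs to those counted and lies within that span. Where a further step of this class comes in, the barrier in the conductor-like model of acetonitrile less 0.7 kcal/mol serves as the estimate of the one in the SMD model of acetonitrile; the margin that goes with the estimate is 0.6 kcal/mol (so far does the span reach from its median); no error of a continuum model is in that margin, only the spread of the shift; more than half of the median shift is margin here (0.6 kcal/mol of 0.7 kcal/mol): the direction carries to a further step, the size much less so. Worked through for this step, 6.5 kcal/mol less 0.7 kcal/mol equals 5.8 kcal/mol; in the SMD model of acetonitrile the calculation finds 5.9 kcal/mol, and that leaves 0.1 kcal/mol, inside the margin; without the 0.7 kcal/mol of the rule the gap is 0.6 kcal/mol.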